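Which groups sit on or next to the reacting atoms in `CS[C:1](=[S:3])[O:9][CH2:7][CH2:6]CC#N>>CS[C:1]([SH:3])=[O:9].N#CC[CH:6]=[CH2:7]`? A methylthio group stands on C1, the carbon that holds S3 by a double bond. O9 links C1 to the methylene carbon C7. The neighbouring carbon C6 bears H6 and a further methylene carbon, and that carbon carries the cyano group.

The step drawn here, read from left to right, is a Chugaev elimination.

What stands on each side? The left side is one neutral molecule, `CS[C:1](=[S:3])[O:9][CH2:7][CH2:6]CC#N`, a dithiocarbonate ester with a cyano group at the far end of its alkyl chain. The right side is two neutral molecules. One is `CS[C:1](=[O:9])[SH:3]`, in which C1 holds a carbonyl oxygen, O9, and a thiol group made of S3 and the former H6. The other is `[CH2:7]=[CH:6]CC#N`, a terminal alkene with C7 as its methylene end.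

Which bonds are new, and which are gone? H6-S3 forms, and it is the one new bond. H6-C6 breaks and C7-O9 breaks, which separates the chain from the carbon-sulfur fragment.

What becomes of the bonds between the remaining pairs of reacting atoms? C6-C7 rises to a double bond. O9-C1 rises to a double bond as well, and C1-S3 drops to a single bond.

The level is B3LYP-D3(BJ)/def2-SVP in the gas phase, for geometries and harmonic frequencies too; throughout this class one molecule becomes two; both reaction energies are taken between the separate, relaxed molecules of the two sides, the reactant side's energy being taken off the product side's; each species counts as an ideal gas at 1 atm, 298.15 K.

A correction of -18.4 kcal/mol leads from this step's reaction energy of 16.0 kcal/mol in electronic energy to -2.4 kcal/mol in free energy.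

The entropy term alone comes to -13.8 kcal/mol: two molecules move and turn freely where one did, and what was vibration is now free motion; beside the entropy term stands -4.6 kcal/mol of zero-point energy and thermal enthalpy.

Taking every class together, over 8,144 computed steps in which one molecule becomes two, none larger than 24 non-hydrogen atoms, the corrections have their median at -15.1 kcal/mol; -17.1 kcal/mol to -13.3 kcal/mol holds four in five; a step of an unknown class can go by this: take 15.1 kcal/mol off its electronic reaction energy, give or take 2.0 kcal/mol. That margin comes from the steps counted, most of which lose a small molecule, and does not hold for every class: many steps that split a molecule take off about 18 kcal/mol.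

Among 152 counted steps of this class the median correction is -18.1 kcal/mol; -19.3 kcal/mol to -17.2 kcal/mol holds four in five; this step's own correction lies inside that range.

Knowing the class sharpens the estimate: take 18.1 kcal/mol off the electronic reaction energy of a further step to reach the one in free energy, margin 1.2 kcal/mol (how far that range reaches from its median); both margins are on the correction between the two kinds of energy, neither on the level's own error.

Worked on this step, the rule by the count of molecules gives 0.9 kcal/mol; computed: -2.4 kcal/mol; 3.3 kcal/mol apart, outside the count's margin of 2.0 kcal/mol.

With the class known, 16.0 kcal/mol less 18.1 kcal/mol comes to -2.1 kcal/mol, which leaves 0.3 kcal/mol to the computed -2.4 kcal/mol, inside the class's margin of 1.2 kcal/mol; the nearer estimate is the class's.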